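Reading `C[C:6]([CH3:2])=[CH:3][C-:4](C)[N+:10]#[C:7]c1ccncc1>>C[C:6](=[CH2:2])/[CH:3]=[C:4](C)\[N:10]=[CH:7]\c1ccncc1`, the bond to make is H2-C7 and the bond to break is H2-C2. The step drawn here, read from left to right, is a [1,6] shift of hydrogen from a methyl group, cis to the dipole on the far carbon of the vinyl group, to the nitrile carbon of a C-vinyl nitrile ylide, giving a 2-azatriene. The reactant `C[C:6]([CH3:2])=[CH:3][C-:4](C)[N+:10]#[C:7]c1ccncc1` is drawn with a formal plus charge on N10 and a formal minus charge on C4, and N10 is joined to C7 by a triple bond. The product `[CH2:2]=[C:6](C)/[CH:3]=[C:4](C)\[N:10]=[CH:7]\c1ccncc1` carries no formal charges, and N10 is joined to C7 by a double bond. H2 passes from C2 to C7. C2 starts as a methyl carbon on C6 and ends as a methylene end. C2-C6 rises to a double bond. C6-C3 drops to a single bond. C3-C4 rises to a double bond. The chain C2, C6, C3, C4, N10, C7 of the product has three double bonds alternating with two single bonds. C6 bears a second methyl group, C4 bears a methyl group, and C3 bears one hydrogen. C7 bears a pyridine ring, joined through the ring carbon opposite the ring nitrogen, and in the product it also holds the former H2. Each barrier stands above the reactant at its lowest located minimum; the structures are the gas-phase ones throughout, and a solvent model is laid on them in single-point calculations; barriers are told in electronic energy, at B3LYP-D3(BJ)/def2-SVP. This step's barrier stands at 10.6 kcal/mol in the gas phase and at 12.1 kcal/mol in a conductor-like polarizable continuum model of acetonitrile: the change of medium shifts the barrier by +1.5 kcal/mol. Taking the 166 counted steps of the class together, a median shift of +1.2 kcal/mol is found, and a span of +0.8 kcal/mol to +1.5 kcal/mol for eight of ten; this step is not one of the counted; it lies at the upper edge of that span. Turning to a further step of this class, add 1.2 kcal/mol to its barrier in the gas phase to estimate the one in the conductor-like model of acetonitrile; that estimate has a margin of 0.4 kcal/mol, the farthest that the span runs from its median; that margin is on the change of medium alone. Carried out on this step, the rule gives 10.6 kcal/mol plus 1.2 kcal/mol, that is 11.8 kcal/mol, and the calculation in the conductor-like model of acetonitrile has 12.1 kcal/mol; the gap, 0.3 kcal/mol, lies inside the margin; with nothing added the gap would be 1.5 kcal/mol.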